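Bonds to make and break, by label, in `C/[CH:1]=[CH:8]\[CH3:5].N[N:4]=[CH2:9]>>C[CH:1]([CH2:9][NH:4]N)[CH:8]=[CH2:5]`. A carbon-carbon bond forms, a hydrogen-nitrogen bond forms, a carbon-hydrogen bond breaks, a carbon-carbon single bond becomes a double bond, a carbon-carbon double bond becomes a single bond and a carbon-nitrogen double bond becomes a single bond: this pattern the step shares with the other members of its class, steps that start from two molecules, all from a public data set, all recomputed at one level. In the steps of one class the same bonds change and the same ones share an atom; the members have at most 10 non-hydrogen atoms.

Note for later, the partners first. `C/[CH:1]=[CH:8]\[CH3:5]` is butene, drawn cis, with the double bond between C1 and C8. C1 carries a methyl group and one hydrogen. C8 carries one hydrogen and the methyl carbon C5, and H5 is one of the three hydrogens on C5. `[CH2:9]=[N:4]N` is the hydrazone of formaldehyde: C9 is a methylene end, double-bonded to N4, and N4 carries one hydrogen-free bond to an amino group plus its lone pair as drawn. Neither molecule carries a formal charge.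

Now the changes. C1-C9 forms, joining an alkene carbon of the butene to the methylene carbon of the hydrazone. C5-H5 breaks, and H5-N4 is the new bond that puts this hydrogen on the nitrogen. C8-C1 drops to a single bond, C5-C8 rises to a double bond, and C9-N4 drops to a single bond. At the saddle point the reacting atoms C1, C8, C5, H5, N4 and C9 form a ring of six.

New in `[CH2:5]=[CH:8][CH:1](C)[CH2:9][NH:4]N`: C1 bears its methyl group, a hydrogen, C9 and a vinyl group made of C8 and C5, while N4 bears the former H5, C9 and the amino group.

The two barriers told here count from the separated molecules; in this class two molecules meet at the saddle point; all at B3LYP-D3(BJ)/def2-SVP, geometries and harmonic frequencies too, as ideal gases at 298.15 K and 1 atm each. From electronic to Gibbs free energy a barrier adds three changes: zero-point energy, thermal enthalpy, and entropy times minus the temperature. +12.0 kcal/mol: that is the correction of this step, whose barrier is 30.8 kcal/mol in electronic energy and 42.8 kcal/mol in free energy. At the saddle point the two partners travel and tumble as one body; the free motion that is lost shows in the entropy term, +13.5 kcal/mol by itself. Counted over 34 of the class's steps, the correction has a median of +11.7 kcal/mol; the middle four fifths reach from +10.7 kcal/mol to +12.2 kcal/mol; the step told here lies inside that range. For a further step of the class: its electronic barrier plus 11.7 kcal/mol, margin 1.0 kcal/mol: enough in at least four of five counted steps. For this step the sum is 42.5 kcal/mol, the computed barrier 42.8 kcal/mol: a gap of 0.3 kcal/mol, inside the margin.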